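`C[C@H](C(F)F)[CH:4]=[O+:5][BH3-:6]`

C4 carries one hydrogen and is bonded to a stereocentre that bears a methyl group and a difluoromethyl group. O5 stands between C4 and B6, with a formal positive charge on O5 and a formal negative charge on B6, and H6 is one of the three hydrogens on B6: `C[C@H](C(F)F)[CH:4]=[O+:5][BH3-:6]>>C[C@H](C(F)F)[CH2:4][O:5][BH2:6]`. Reading across the arrow, H6-C4 forms, B6-H6 breaks, and C4-O5 drops to a single bond. The formal charges are gone on the right.

The step drawn here, read from left to right, is a hydride shift from boron to carbon in the Lewis adduct of a borane and a carbonyl compound.

The forecaster reasoned that H6 was already held close to C4. It thought the charge separation of the reactant would ease along the way, and it expected the barrier to stay under the cost of an intermolecular attack. The difluoromethyl group was thought to make C4 poorer in electrons and to lower the barrier a little, while the methyl group should partly offset this. The forecaster reasoned that a weak carbon-oxygen pi bond and a boron-hydrogen bond would give way to a strong carbon-hydrogen bond and a genuine boron-oxygen single bond, and that the formal charges would vanish. It expected the step to run downhill.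

Now the energies. Barriers are counted from the reactant at its lowest located minimum; unless something else is named they are given in electronic energy, in the gas phase, at ωB97M-V/def2-TZVP//B3LYP-D3(BJ)/def2-SVP. The calculation arrives at a 13.6 kcal/mol barrier in electronic energy above the reactant at its lowest located minimum at ωB97M-V/def2-TZVP//B3LYP-D3(BJ)/def2-SVP in the gas phase. The blind forecast of 7.0 kcal/mol for the barrier in electronic energy above the reactant at its lowest located minimum at ωB97M-V/def2-TZVP//B3LYP-D3(BJ)/def2-SVP in the gas phase was 6.6 kcal/mol too low.

That figure is a bare electronic energy, and other kinds of energy can be counted from the same two structures. Zero-point energy is the energy of vibration that a molecule keeps even at absolute zero. With this term the saddle point stands at a 12.7 kcal/mol barrier in electronic energy with zero-point energy above the reactant at its lowest located minimum at ωB97M-V/def2-TZVP//B3LYP-D3(BJ)/def2-SVP in the gas phase. Enthalpy brings a 12.5 kcal/mol barrier in enthalpy above the reactant at its lowest located minimum at ωB97M-V/def2-TZVP//B3LYP-D3(BJ)/def2-SVP in the gas phase. The harmonic treatment of free energy comes to a 12.8 kcal/mol barrier in free energy (harmonic, 1 atm) above the reactant at its lowest located minimum at ωB97M-V/def2-TZVP//B3LYP-D3(BJ)/def2-SVP in the gas phase. With the low modes after Grimme, the figure is a 13.0 kcal/mol barrier in free energy (low modes after Grimme, 1 atm) above the reactant at its lowest located minimum at ωB97M-V/def2-TZVP//B3LYP-D3(BJ)/def2-SVP in the gas phase. A change of standard state brings a 12.8 kcal/mol barrier in free energy (harmonic, 1 M) above the reactant at its lowest located minimum at ωB97M-V/def2-TZVP//B3LYP-D3(BJ)/def2-SVP in the gas phase. The same change with the Grimme treatment brings a 13.0 kcal/mol barrier in free energy (low modes after Grimme, 1 M) above the reactant at its lowest located minimum at ωB97M-V/def2-TZVP//B3LYP-D3(BJ)/def2-SVP in the gas phase.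

The functional and the basis set can be varied as well. On the geometries optimised at B3LYP-D3(BJ)/def2-SVP, the saddle point's and those of the minima on both sides, the barrier in electronic energy above the reactant at its lowest located minimum in the gas phase comes to 15.4 kcal/mol at B3LYP-D3(BJ)/def2-SVP, 14.3 kcal/mol at PBE0-D3(BJ)/def2-SVP, 13.3 kcal/mol at PBE0-D3(BJ)/def2-TZVP, 13.5 kcal/mol at ωB97X-D/6-311+G(d,p) and 13.6 kcal/mol at ωB97M-V/def2-TZVP. In electronic energy in the gas phase, the change from B3LYP-D3(BJ)/def2-SVP to PBE0-D3(BJ)/def2-TZVP//B3LYP-D3(BJ)/def2-SVP lowers the barrier, counted from the reactant at its lowest located minimum, by 2.1 kcal/mol. In electronic energy in the gas phase, the change from B3LYP-D3(BJ)/def2-SVP to ωB97X-D/6-311+G(d,p)//B3LYP-D3(BJ)/def2-SVP lowers the barrier, counted from the reactant at its lowest located minimum, by 1.9 kcal/mol.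

Continuum models of a solvent come last. Going from the gas phase to a conductor-like polarizable continuum model of toluene at B3LYP-D3(BJ)/def2-SVP, in electronic energy, raises the barrier, counted from the reactant at its lowest located minimum, by 2.2 kcal/mol, and going from the gas phase to the SMD (solvation model based on density) continuum model of toluene at B3LYP-D3(BJ)/def2-SVP, in electronic energy, raises the barrier, counted from the reactant at its lowest located minimum, by 1.9 kcal/mol. The second solvent comes next. Going from the gas phase to a conductor-like polarizable continuum model of acetonitrile at B3LYP-D3(BJ)/def2-SVP, in electronic energy, raises the barrier, counted from the reactant at its lowest located minimum, by 3.9 kcal/mol, and going from the gas phase to the SMD (solvation model based on density) continuum model of acetonitrile at B3LYP-D3(BJ)/def2-SVP, in electronic energy, raises the barrier, counted from the reactant at its lowest located minimum, by 4.5 kcal/mol.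

The saddle point leads on to the alkoxy product side of the arrow. The path ends in a -41.5 kcal/mol reaction energy in electronic energy between the minima at the two ends of the path at B3LYP-D3(BJ)/def2-SVP in the gas phase. The same path has a -42.1 kcal/mol reaction energy in electronic energy between the minima at the two ends of the path at ωB97M-V/def2-TZVP//B3LYP-D3(BJ)/def2-SVP in the gas phase. The separate molecules have a -41.8 kcal/mol reaction energy in electronic energy between the separate, relaxed molecules of the two sides at ωB97M-V/def2-TZVP//B3LYP-D3(BJ)/def2-SVP in the gas phase. The blind forecast of -35.0 kcal/mol for the reaction energy in electronic energy between the separate, relaxed molecules of the two sides at ωB97M-V/def2-TZVP//B3LYP-D3(BJ)/def2-SVP in the gas phase was 6.8 kcal/mol too high.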